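Start from the drawn structures. The methoxy member is `CO[CH2:2]/[CH:4]=[CH:5]\[CH:1]=[CH2:6]`, and the methylthio member is `CS[CH2:2]/[CH:4]=[CH:5]\[CH:1]=[CH2:6]`. In both, C2 is a saturated carbon that carries the migrating hydrogen H2, and it is joined through C4, C5 and C1 to the terminal methylene carbon C6. H2-C2 breaks and H2-C6 forms. C2-C4 rises to a double bond and C4-C5 drops to a single bond. C5-C1 rises to a double bond and C1-C6 drops to a single bond. The heteroatom ends up on a vinylic carbon, as in `[CH3:6]/[CH:1]=[CH:5]\[CH:4]=[CH:2]\OC` and `[CH3:6]/[CH:1]=[CH:5]\[CH:4]=[CH:2]\SC`. The one change between the two reactions is the group on C2, an atom that gives up a bond: oxygen in one case, sulfur in the other.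

The forecaster reasoned that both heteroatoms would help C2 as it flattens on the way to the transition state. It reasoned that oxygen keeps its lone pairs tightly and that its inductive pull would stiffen the neighbouring bond to hydrogen. Sulfur was thought to be softer and to share its lone pairs readily, and the forecaster thought that a bond to hydrogen next to sulfur would stretch willingly. The forecaster expected the methylthio member to reach its transition state with the lower barrier, by a small margin.

A word on conventions: barriers are counted from the reactant at its lowest located minimum; unless something else is named they are given in electronic energy, in the gas phase, at ωB97M-V/def2-TZVP//B3LYP-D3(BJ)/def2-SVP. On which member it is, the blind forecast that the methylthio member would have the lower barrier does not hold: the barrier in electronic energy above the reactant at its lowest located minimum at ωB97M-V/def2-TZVP//B3LYP-D3(BJ)/def2-SVP in the gas phase for the methylthio member, 38.7 kcal/mol, is higher than that for the methoxy member, 35.6 kcal/mol. As for the size of the gap, the blind forecast of 1.5 kcal/mol for the gap by which the methylthio member would lie below the other, both barriers taken in electronic energy above the reactant at its lowest located minimum at ωB97M-V/def2-TZVP//B3LYP-D3(BJ)/def2-SVP in the gas phase, came out 4.6 kcal/mol too large. Put from one member to the other, the barrier in electronic energy above the reactant at its lowest located minimum at ωB97M-V/def2-TZVP//B3LYP-D3(BJ)/def2-SVP in the gas phase of the methylthio member lies 3.1 kcal/mol above that of the methoxy member.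

Now the transition states. The group stands on C2. The bond to ask about there is H2-C2, and then its counterpart H2-C6. To fix terms, by bond order is meant the Wiberg bond order in the IAO basis, at B3LYP-D3(BJ)/def2-SVP. In the optimised saddle point, H2-C6 at the transition state of the methoxy member, 1.46 Å, is longer than H2-C2, 1.41 Å, and at the transition state of the methoxy member, H2-C2 and H2-C6 are about equally far along. With sulfur on C2, H2-C2 at the transition state of the methylthio member, 1.41 Å, is shorter than H2-C6, 1.45 Å, and H2-C2 and H2-C6 are about equally far along at the transition state of the methylthio member. Set side by side, the two members are about the same in the H2-C6 distance, the H2-C2 distance, the mean share of their change in bond order that the two forming and breaking bonds have made and the synchronicity, all at the transition state. As to where the saddle point lies along the path, the transition state is central in both members.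

What remains is where the step ends. For the product side the calculation finds that the reaction energy in electronic energy between the separate, relaxed molecules of the two sides at ωB97M-V/def2-TZVP//B3LYP-D3(BJ)/def2-SVP in the gas phase for the methylthio member, -1.9 kcal/mol, is higher than that for the methoxy member, -7.8 kcal/mol. The energies from the geometry optimisations themselves can be compared too: the barrier in electronic energy above the reactant at its lowest located minimum at B3LYP-D3(BJ)/def2-SVP in the gas phase for the methoxy member, 31.2 kcal/mol, is lower than that for the methylthio member, 34.9 kcal/mol.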